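Student: In `COC(=O)[CH:1]=[N+:5]=[N-:9].C[C:7](C1CC1)=[S:6]>>COC(=O)[C@H:1]1[N:5]=[N:9][C@@:7](C)(C2CC2)[S:6]1`, which bonds change between the labelled atoms, and what margin do I keep on the barrier of a further step of this kind?

Tutor: Start with the groups at the reacting atoms. In `COC(=O)[CH:1]=[N+:5]=[N-:9]`, C1 carries one hydrogen and the methyl ester group, and a double bond joins it to N5, which holds a formal plus charge; N9 stands at the end of the chain with a formal minus charge. In `C[C:7](=[S:6])C1CC1`, C7 carries a methyl group and a cyclopropyl group, and a double bond joins it to S6. The step drawn here, read from left to right, is a 1,3-dipolar cycloaddition of a diazo compound to a thiocarbonyl group. Two bonds form between the molecules. C1-S6 forms from the ester-bearing carbon to sulfur, and N9-C7 forms from the end nitrogen to the carbon of the thiocarbonyl group. C1-N5 drops to a single bond, and S6-C7 drops to a single bond. The product `COC(=O)[C@H:1]1[N:5]=[N:9][C@@:7](C)(C2CC2)[S:6]1` has a new ring of C1, N5, N9, C7 and S6 with neither formal charge left; C1 now bears its hydrogen, the ester group, S6 and N5, and C7 bears the methyl group, the cyclopropyl group, S6 and N9, each a stereocentre as drawn.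

In this class two molecules meet at the saddle point; its barriers here are measured from the separated molecules, at B3LYP-D3(BJ)/def2-SVP, gas phase, on that level's own geometries and harmonic frequencies. No vibration is ever at rest; what all of them keep at absolute zero is the zero-point energy, and its change enters the barrier. This step's barrier goes from 6.9 kcal/mol in electronic energy to 8.1 kcal/mol with zero-point energy: by +1.2 kcal/mol. The class is counted over 44 steps: their median correction is +1.4 kcal/mol, and four in five of them fall between +1.0 kcal/mol and +1.8 kcal/mol; the step told here lies inside that range. With 1.4 kcal/mol added, the electronic barrier met the barrier with zero-point energy within 0.4 kcal/mol in at least four of five counted steps; the same serves for a further step of the class. The rule's answer for this step is 8.3 kcal/mol, the calculated barrier 8.1 kcal/mol; they part by 0.2 kcal/mol: inside the margin.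

How often such an estimate holds was counted on some computed cases of the class; for further cases it may hold less often.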